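At first sight the forecaster thought both carbons of the alkene electron-poor. The reaction as drawn is `C1CC1[N+:7](=[CH2:3])[O-:5].O=C/[CH:8]=[CH:4]/C(F)(F)F>>O=C[C@H:8]1[CH2:3][N:7](C2CC2)[O:5][C@@H:4]1C(F)(F)F`. The step drawn here, read from left to right, is a 1,3-dipolar cycloaddition of a nitrone to an alkene. Partner A is `[CH2:3]=[N+:7]([O-:5])C1CC1`, which bears C3, O5 and N7, and partner B is `O=C/[CH:8]=[CH:4]/C(F)(F)F`, which bears C4 and C8.

In partner A, N7 carries a cyclopropyl ring, stands double-bonded to the methylene carbon C3 and single-bonded to O5, and bears the formal positive charge, while O5 bears the formal negative one. In partner B, C8 and C4 are joined by a double bond drawn trans; C8 carries the formyl group and C4 the trifluoromethyl group. Two bonds form, C3-C8 and O5-C4. C3-N7 drops to a single bond, and C8-C4 drops to a single bond. The product ring holds five atoms, C3, N7, O5, C4 and C8, and the formal charges of partner A are gone from it. C3 ends up bonded to N7 and C8, and C4 ends up bonded to O5 and C8. N7 and O5 are bonded to each other in both partner A and the product. N7 keeps its cyclopropyl ring, C8 keeps the formyl group and C4 keeps the trifluoromethyl group. The path examined runs through an exo transition state, with the formyl group s-trans to the C8-C4 double bond.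

The forecaster mistook C3 for the nucleophilic end of partner A; in a nitrone that end is the oxygen. It reasoned, also mistakenly, that the conjugated aldehyde would activate C8, when in fact that group makes the far carbon, C4, the electrophilic one. The trifluoromethyl group was thought to withdraw by induction alone, so it should activate C4 less than the aldehyde was wrongly supposed to activate C8. O5-C4 should then be the weaker of the two forming interactions. The forecaster expected C3-C8 to be the more advanced bond at the transition state. O5-C4 was expected to lag at a longer distance. The forecaster reasoned that the aldehyde would lower the acceptor orbital of the alkene. The forecaster judged that an alkene activated at both carbons should react readily. It argued that a barrier counted from a preformed complex would still include the loss of the complex's stabilisation, and that it would include the distortion of both partners. From these two considerations the forecaster concluded on a single figure for the barrier. Both forming bonds should still be long and the reaction strongly exothermic, so the forecaster inferred an early transition state.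

The calculation follows one path from the complex of the partners to the closed ring. For the energies, the setting, unless another is named: electronic energy, ωB97M-V/def2-TZVP//B3LYP-D3(BJ)/def2-SVP, the gas phase, with a barrier measured from the complex of the two partners. The path has a single stage. Between the minima at its two ends lies a reaction energy of -26.9 kcal/mol in electronic energy between the minima at the two ends of the path at ωB97M-V/def2-TZVP//B3LYP-D3(BJ)/def2-SVP in the gas phase. The climb to the saddle point can be split between the cost of deforming each partner and the contact between them. The electronic distortion energy of partner A at B3LYP-D3(BJ)/def2-SVP in the gas phase, 19.1 kcal/mol, is larger than that of partner B, 12.3 kcal/mol. The contact term is an electronic interaction energy of -27.6 kcal/mol between the two distorted partners at the transition state at B3LYP-D3(BJ)/def2-SVP in the gas phase. For the height of the barrier, level after level on the same structures (the saddle point and the minima on both sides, from B3LYP-D3(BJ)/def2-SVP), the barrier in electronic energy above the complex of the two partners in the gas phase reads 9.3 kcal/mol at B3LYP-D3(BJ)/def2-SVP, 11.7 kcal/mol at B3LYP-D3(BJ)/def2-TZVP, 9.0 kcal/mol at M06-2X/6-31G(d), 6.5 kcal/mol at PBE0-D3(BJ)/def2-SVP and 11.2 kcal/mol at ωB97M-V/def2-TZVP. The blind forecast of 12.0 kcal/mol for the barrier in electronic energy above the complex of the two partners at ωB97M-V/def2-TZVP//B3LYP-D3(BJ)/def2-SVP in the gas phase was 0.8 kcal/mol too high, which counts as a hit.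

The lengths come next, beginning with the carbon-carbon bond. The saddle point has a C3-C8 distance of 2.19 Å at the transition state. The forecast of 2.20 Å for C3-C8 was 0.01 Å too long, which counts as a hit. The carbon-oxygen bond is the other one to read. Here the optimised structure has an O5-C4 distance of 1.95 Å. The forecast of 2.40 Å for O5-C4 was 0.45 Å too long. The finished ring has a C3-C8 distance of 1.55 Å at the product end of the path and an O5-C4 distance of 1.43 Å.

What remains is the state of the charge and of the bonds at the saddle point. In what follows, charges are IAO charges and bond orders are Wiberg bond orders in the IAO basis, at B3LYP-D3(BJ)/def2-SVP. Between the molecules, partner A has given up 0.13 e of charge at the transition state, and partner B has taken up 0.13 e of charge at the transition state. The bonds present from the start show up as C3-N7 with a bond order of 1.39 at the transition state, C8-C4 with a bond order of 1.38 and N7-O5 with a bond order of 1.19. The new bonds appear as C3-C8 with a bond order of 0.38 and O5-C4 with a bond order of 0.44. C3-C8 stands at 39% of its change in bond order, and O5-C4 stands at 44% of its change in bond order. The forecast that C3-C8 would be the more advanced bond, with O5-C4 lagging, does not hold. The two forming bonds have made 41% of their change in bond order on average. Concerning its position along the path, the blind forecast that the transition state would be early does not hold: the transition state is central.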